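`CC(C)(C)O[C@H:8]1[CH:9]=[CH:2][CH2:1]1>>CC(C)(C)O/[CH:8]=[CH:9]/[CH:2]=[CH2:1]`

`CC(=O)c1ccc([C@H:8]2[CH:9]=[CH:2][CH2:1]2)cc1>>CC(=O)c1ccc(/[CH:8]=[CH:9]/[CH:2]=[CH2:1])cc1`

As drawn, from left to right, either reaction is an electrocyclic ring opening of a cyclobutene.

The single change between the two structures is the group on C8: an ether oxygen bearing a tert-butyl group in the tert-butoxy member, and a benzene ring joined through one of its carbons in the 4-acetylphenyl member, with an acetyl group para to that junction. Each reactant is a cyclobutene, a carbocycle of four ring atoms. In both members the ring runs C8, C9, C2, C1 and back to C8: C8 is a stereocentre carrying one hydrogen and the varied group, C9 and C2 share the ring double bond, and C1 is a methylene. C8-C1 breaks, opening the ring. C8-C9 rises to a double bond, C2-C1 rises to a double bond, and C9-C2 drops to a single bond. The varied group therefore stands directly on an atom of the breaking bond, while the acetyl group of the 4-acetylphenyl member lies outside the reacting atoms, across the benzene ring. Each product is an open-chain conjugated diene with the carbons C8, C9, C2, C1 in a row and a methylene end at C1; the drawing places the varied group and C2 trans across C8-C9.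

Two barriers that lie 1.0 kcal/mol or less apart count as too close to call; either member's barrier starts from the reactant at its lowest located minimum; one set of geometries, from the gas phase, serves both media; the numbers compared are electronic energies at B3LYP-D3(BJ)/def2-SVP.

For the tert-butoxy member the barrier in the gas phase is 23.4 kcal/mol, for the 4-acetylphenyl member it is 27.5 kcal/mol; between the two lies a gap of 4.1 kcal/mol, the tert-butoxy member being the lower.

The tert-butoxy member comes to a barrier of 23.2 kcal/mol in a conductor-like polarizable continuum model of acetonitrile, the 4-acetylphenyl member to one of 27.3 kcal/mol; the tert-butoxy member's is the lower by 4.1 kcal/mol.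

Set against the gas phase, the conductor-like model of acetonitrile moves the tert-butoxy member's barrier by -0.2 kcal/mol and the 4-acetylphenyl member's by -0.2 kcal/mol; the gap, the 4-acetylphenyl member's barrier less the tert-butoxy member's, stays at +4.1 kcal/mol: no move, to the tenth.

Among 177 counted pairs that 120 reactions of the class form, barriers move by 0.2 kcal/mol in the median, gaps by 0.2 kcal/mol, each taken without its sign; in eight of ten pairs the gap moves by 0.4 kcal/mol at most; counted over the 110 pairs whose gap is called in the gas phase: the same order in the conductor-like model of acetonitrile in 108, the other order in none, too close to call in 2; this pair is among those counted.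

For a further pair of this class, the gap in the gas phase stands for the gap in the conductor-like model of acetonitrile, give or take 0.4 kcal/mol in eight cases of ten; the barriers themselves move no further in this class: 0.2 kcal/mol in the median against 0.2 kcal/mol; none of these numbers says how accurate the continuum model is.

The gap of this pair moves by 0.0 kcal/mol, which lies within the 0.4 kcal/mol of eight in ten; the order of the two holds, with the tert-butoxy member the lower in the gas phase as in the conductor-like model of acetonitrile.

How often such an estimate holds was counted on some computed cases of the class; for further cases it may hold less often.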